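`COc1ccccc1[C:8]1=[C:5](C#N)[C@H:2]2O[C@@H:1]1[CH:9]=[CH:4]2>>COc1ccccc1[C:8]#[C:5]C#N.o1[cH:2][cH:4][cH:9][cH:1]1`

`CCOC(=O)[C:8]1=[C:5](C#N)[C@H:2]2O[C@@H:1]1[CH:9]=[CH:4]2>>CCOC(=O)[C:8]#[C:5]C#N.o1[cH:2][cH:4][cH:9][cH:1]1`

Each of the two reactions drawn here, read from left to right, is a retro-Diels-Alder loss of an alkyne from a 7-oxanorbornadiene to a furan.

The single change between the two structures is the group on C8. In the 2-methoxyphenyl member that group is a benzene ring carrying a methoxy group on the ring carbon next to the point of attachment. In the ethoxycarbonyl member it is an ethyl ester, joined to C8 through its carbonyl carbon. Everything else in the two reactants is the same.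

Each reactant is a bicycle: a six-membered carbon ring bridged by one oxygen atom. The ring runs C1, C8, C5, C2, C4, C9, and the oxygen spans C1 and C2, the two bridgehead carbons, each of which carries one hydrogen. C5 carries a cyano group, and C4 and C9 carry only hydrogen.

In both reactions, C2-C5 and C1-C8 break, and no bond forms. C8-C5 rises to a triple bond. C4-C9 drops to a single bond, while C2-C4 and C9-C1 each rise to a double bond.

The changed group sits directly on C8, one end of the breaking C1-C8 bond. The cyano group sits on C5, at one end of the breaking C2-C5 bond.

The products are two molecules. C1, C2, C4, C9 and the bridging oxygen make up furan, the same in both reactions. C8 and C5 make up an alkyne that keeps the cyano group on C5 and the member's own group on C8.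

The zero of both barriers is the reactant at its lowest located minimum; which barrier is the lower is said only for gaps over 1.0 kcal/mol; both media use one set of geometries, optimised in the gas phase; the kind of energy and the level stay the same throughout: electronic energy, at B3LYP-D3(BJ)/def2-SVP.

For the 2-methoxyphenyl member the barrier in the gas phase is 33.4 kcal/mol, for the ethoxycarbonyl member it is 30.9 kcal/mol; the ethoxycarbonyl member's is the lower by 2.5 kcal/mol.

In a conductor-like polarizable continuum model of toluene the barrier is 33.2 kcal/mol for the 2-methoxyphenyl member and 30.8 kcal/mol for the ethoxycarbonyl member: the ethoxycarbonyl member has the lower barrier, by 2.4 kcal/mol.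

Between the gas phase and the conductor-like model of toluene the two barriers move by -0.2 kcal/mol (the 2-methoxyphenyl member) and -0.1 kcal/mol (the ethoxycarbonyl member): the gap (the ethoxycarbonyl member's barrier less the 2-methoxyphenyl member's) goes from -2.5 kcal/mol to -2.4 kcal/mol and so moves by 0.1 kcal/mol.

Across 202 counted pairs of 157 reactions in this class, the median size of a barrier's move is 0.1 kcal/mol, that of a gap's move 0.1 kcal/mol; 0.2 kcal/mol or less is the move of eight gaps in ten; the order that is called in the gas phase, in 95 pairs, stands in the conductor-like model of toluene in 93, is turned round in none and is too close to call in 2; the count takes in this pair too.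

If a further pair of this class is in question, carry the gap over from the gas phase to the conductor-like model of toluene unchanged and allow 0.2 kcal/mol, which covers eight cases of ten; a single barrier moves no further here than a gap: 0.1 kcal/mol in the median against 0.1 kcal/mol; how true the continuum model is lies outside these numbers.

Worked on this pair: a move of 0.1 kcal/mol, within the allowance of 0.2 kcal/mol; the ethoxycarbonyl member has the lower barrier in the gas phase and in the conductor-like model of toluene alike: the order holds.

How often such an estimate holds was counted on some computed cases of the class; for further cases it may hold less often.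

Outside that comparison, on the same geometries, the more reliable ωB97M-V/def2-TZVP gives gas-phase barriers of 40.5 kcal/mol for the 2-methoxyphenyl member and 40.1 kcal/mol for the ethoxycarbonyl member. By those values the two barriers are too close to rank. In toluene, by the same solvent shifts as above, they become 40.3 kcal/mol for the 2-methoxyphenyl member and 40.0 kcal/mol for the ethoxycarbonyl member, so there the two barriers are too close to rank.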